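`C[CH2:1][OH:6].FC(F)[C:8](c1ccncc1)=[O:9]`

Question: how high is the barrier of the hydrogen transfer from ethanol to the fluorinated ketone, and what does that height depend on?

In ethanol, C1 carries a methyl group, the hydroxyl oxygen O6 and the hydrogen H1, and H6 sits on O6. In the ketone, the carbonyl carbon C8 bears a difluoromethyl group and a pyridyl ring, and O9 is its oxygen. The step as drawn is `C[CH2:1][OH:6].FC(F)[C:8](c1ccncc1)=[O:9]>>C[CH:1]=[O:6].FC(F)[C@H:8](c1ccncc1)[OH:9]`. As drawn, from left to right, this step is an uncatalysed transfer of two hydrogens from an alcohol to a carbonyl group. H1-C8 and H6-O9 form, H1-C1 and O6-H6 break, C1-O6 rises to a double bond and C8-O9 drops to a single bond.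

The forecaster argued that this transfer would be costly because two strong bonds would be partly broken at once. The forecaster reasoned that the difluoromethyl group and the pyridyl ring would make C8 more electrophilic and lower the barrier below that of a dialkyl ketone. The forecaster expected the step to be downhill, since the two groups should make this ketone a better hydride acceptor than an ordinary one.

For the numbers that follow, energies are given in electronic energy at ωB97M-V/def2-TZVP//B3LYP-D3(BJ)/def2-SVP in the gas phase and a barrier is counted from the separated molecules, unless something else is named. The calculation gives a 25.9 kcal/mol barrier at ωB97M-V/def2-TZVP//B3LYP-D3(BJ)/def2-SVP in the gas phase, in electronic energy, above the separated molecules. The blind forecast of 39.0 kcal/mol for the barrier in electronic energy above the separated molecules at ωB97M-V/def2-TZVP//B3LYP-D3(BJ)/def2-SVP in the gas phase came out 13.1 kcal/mol too high.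

The same saddle point can be quoted in other kinds of energy. The next kind brings a 22.6 kcal/mol barrier at ωB97M-V/def2-TZVP//B3LYP-D3(BJ)/def2-SVP in the gas phase, in electronic energy with zero-point energy, above the separated molecules. The enthalpy of activation is the enthalpy of the saddle point minus that of the starting molecules, with zero-point and thermal energy included in both. For this quantity the calculation has a 21.9 kcal/mol barrier at ωB97M-V/def2-TZVP//B3LYP-D3(BJ)/def2-SVP in the gas phase, in enthalpy, above the separated molecules. Free energy then brings a 35.1 kcal/mol barrier at ωB97M-V/def2-TZVP//B3LYP-D3(BJ)/def2-SVP in the gas phase, in free energy (harmonic, 1 atm), above the separated molecules. The treatment of the low modes yields a 35.8 kcal/mol barrier at ωB97M-V/def2-TZVP//B3LYP-D3(BJ)/def2-SVP in the gas phase, in free energy (low modes after Grimme, 1 atm), above the separated molecules. For the other standard state, the harmonic treatment gives a 33.2 kcal/mol barrier at ωB97M-V/def2-TZVP//B3LYP-D3(BJ)/def2-SVP in the gas phase, in free energy (harmonic, 1 M), above the separated molecules, and the low-mode treatment gives a 33.9 kcal/mol barrier at ωB97M-V/def2-TZVP//B3LYP-D3(BJ)/def2-SVP in the gas phase, in free energy (low modes after Grimme, 1 M), above the separated molecules.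

The starting point of the count is a choice as well. Ethanol and the ketone form a complex at the reactant end of the path, and that zero yields a 32.3 kcal/mol barrier at ωB97M-V/def2-TZVP//B3LYP-D3(BJ)/def2-SVP in the gas phase, in electronic energy, above the complex of the two partners. The matching free-energy figure is a 29.2 kcal/mol barrier at ωB97M-V/def2-TZVP//B3LYP-D3(BJ)/def2-SVP in the gas phase, in free energy (low modes after Grimme, 1 atm), above the complex of the two partners.

Now to where the step leads. The path shows a reaction energy of -7.2 kcal/mol at ωB97M-V/def2-TZVP//B3LYP-D3(BJ)/def2-SVP in the gas phase, in electronic energy, between the minima at the two ends of the path. The geometry method shows a reaction energy of -4.1 kcal/mol at B3LYP-D3(BJ)/def2-SVP in the gas phase, in electronic energy, between the minima at the two ends of the path. The two sides show a reaction energy of -4.6 kcal/mol at ωB97M-V/def2-TZVP//B3LYP-D3(BJ)/def2-SVP in the gas phase, in electronic energy, between the separate, relaxed molecules of the two sides. The blind forecast of -5.0 kcal/mol for the reaction energy in electronic energy between the separate, relaxed molecules of the two sides at ωB97M-V/def2-TZVP//B3LYP-D3(BJ)/def2-SVP in the gas phase came out 0.4 kcal/mol too low, which counts as a hit.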